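The groups on the reacting atoms can be read from the drawing of the step, `Fc1ccc([C:7]#[N+:8][CH2-:9])cc1.COC(=O)OC[C:4]#[CH:2]>>COC(=O)OC[C:4]1=[CH:2][C:7](c2ccc(F)cc2)=[N:8][CH2:9]1`. As drawn, from left to right, this step is a 1,3-dipolar cycloaddition of a nitrile ylide to an alkyne. The ylide, `[CH2-:9][N+:8]#[C:7]c1ccc(F)cc1`, is built on a chain of three reacting atoms. At one end stands C7, which carries a phenyl ring with a fluorine atom para to the point of attachment. C7 is triply bonded to N8, which bears a formal positive charge. At the other end stands C9, a methylene carbon with a formal negative charge, singly bonded to N8. The alkyne, `[CH:2]#[C:4]COC(=O)OC`, has its triple bond between C2 and C4. C2 is the terminal carbon and carries a hydrogen atom. C4 carries a methylene group, whose oxygen atom links it to a methyl carbonate group. The product, `COC(=O)OC[C:4]1=[CH:2][C:7](c2ccc(F)cc2)=[N:8][CH2:9]1`, is a single molecule with no formal charges, and it contains a five-membered ring with one nitrogen atom. On the product side, C7-C2 is a new bond, joining the aryl-bearing carbon of the ylide to the hydrogen-bearing carbon of the alkyne. C9-C4 is the other new bond, joining the methylene carbon of the ylide to the substituted carbon of the alkyne. The drawing shows no bond breaking outright. C2-C4, triple in the alkyne, is a double bond in the product. C7 and N8, triply bonded in the ylide, share a double bond in the product. Throughout this class two molecules become one; the two reaction energies told here are taken between the separate, relaxed molecules of the two sides, as the product side's energy less the reactant side's; energies, geometries and harmonic frequencies alike come from B3LYP-D3(BJ)/def2-SVP, gas phase. This step's reaction energy is -96.6 kcal/mol in electronic energy and -91.0 kcal/mol with zero-point energy: a correction of +5.6 kcal/mol. Joining two molecules into one turns part of their free motion into vibrations; each vibration holds zero-point energy even at absolute zero, and the product side carries more of that energy. Across all classes, over 22,029 computed steps in which two molecules become one (none larger than 28 non-hydrogen atoms), the median of the corrections is +4.5 kcal/mol and four in five fall between +3.4 kcal/mol and +5.6 kcal/mol; where no class is known, add 4.5 kcal/mol to the electronic reaction energy and keep a margin of 1.1 kcal/mol. That margin comes from the classes counted, most of them cycloadditions, and holds less often outside them. In this one class 296 steps are counted: median correction +5.7 kcal/mol, four fifths of them between +5.4 kcal/mol and +6.4 kcal/mol; this step's own correction lies inside that range. Knowing the class sharpens the estimate: add 5.7 kcal/mol to the electronic reaction energy of a further step to reach the one with zero-point energy, margin 0.7 kcal/mol, that range's farthest reach from its median; both margins are on the correction between the two kinds of energy, neither on the level's own error. For this step the coarser estimate is -92.1 kcal/mol, the computed value -91.0 kcal/mol: 1.1 kcal/mol away, inside the coarser rule's margin of 1.1 kcal/mol. The class's rule yields -96.6 kcal/mol plus 5.7 kcal/mol, that is -90.9 kcal/mol, and leaves 0.1 kcal/mol to the computed -91.0 kcal/mol: inside the class's margin of 0.7 kcal/mol; here the class's rule comes nearer.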